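What do we mean by "the barrier" of this step, when one saddle point can be quoted as several different numbers?

Let's take it slowly and start with the drawing: `C[SiH:8](C)[C@H:4]1[CH:7]=[CH:5][CH:6]=[C:3]1[N+](=O)[O-]>>C[SiH:8](C)[C@@:3]1([N+](=O)[O-])[CH:4]=[CH:7][CH:5]=[CH:6]1`. On the left, the dimethylsilyl group sits on C4, which also holds a hydrogen. Next to it, C3 carries the nitro group and a double bond to C6. The ring has five carbons. On the right, C3 carries both the silyl group and the nitro group. Reading across the arrow, Si8-C3 forms and Si8-C4 breaks; C4-C7 and C6-C5 each rise to a double bond, while C3-C6 and C5-C7 each drop to a single bond.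

As drawn, from left to right, this step is a [1,5]-sigmatropic shift of a silyl group around a cyclopentadiene ring.

The forecaster pictured silicon bridging two carbons at the saddle point. It expected the nitro group to stabilise negative charge in the ring there and to ease the barrier. The forecaster expected the step to be uphill because the nitro group on C3 would lose its conjugation with the diene.

Now for numbers. For everything below, the level is ωB97M-V/def2-TZVP//B3LYP-D3(BJ)/def2-SVP in the gas phase and the energies are given in electronic energy, unless something else is named; a barrier is counted from the reactant at its lowest located minimum.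

On that footing the calculation arrives at a barrier in electronic energy above the reactant at its lowest located minimum at ωB97M-V/def2-TZVP//B3LYP-D3(BJ)/def2-SVP in the gas phase that comes to 14.7 kcal/mol. For the climb itself, the blind forecast of 14.0 kcal/mol for the barrier in electronic energy above the reactant at its lowest located minimum at ωB97M-V/def2-TZVP//B3LYP-D3(BJ)/def2-SVP in the gas phase was 0.7 kcal/mol too low, which counts as a hit.

That is one kind of energy, and the others follow in turn. The next one brings a barrier in electronic energy with zero-point energy above the reactant at its lowest located minimum at ωB97M-V/def2-TZVP//B3LYP-D3(BJ)/def2-SVP in the gas phase that comes to 14.4 kcal/mol. Beyond it stands a barrier in enthalpy above the reactant at its lowest located minimum at ωB97M-V/def2-TZVP//B3LYP-D3(BJ)/def2-SVP in the gas phase that comes to 14.0 kcal/mol. Then we reach a barrier in free energy (harmonic, 1 atm) above the reactant at its lowest located minimum at ωB97M-V/def2-TZVP//B3LYP-D3(BJ)/def2-SVP in the gas phase that comes to 15.5 kcal/mol.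

The treatment of low modes after Grimme places each vibration's entropy between that of a harmonic oscillator and that of a free rotor, closer to the rotor the softer the vibration, while zero-point energy and enthalpy stay harmonic. That treatment brings a barrier in free energy (low modes after Grimme, 1 atm) above the reactant at its lowest located minimum at ωB97M-V/def2-TZVP//B3LYP-D3(BJ)/def2-SVP in the gas phase that comes to 15.1 kcal/mol.

The standard state is the last choice here. Changing it gives a barrier in free energy (harmonic, 1 M) above the reactant at its lowest located minimum at ωB97M-V/def2-TZVP//B3LYP-D3(BJ)/def2-SVP in the gas phase that comes to 15.5 kcal/mol. With the low modes treated after Grimme, it gives a barrier in free energy (low modes after Grimme, 1 M) above the reactant at its lowest located minimum at ωB97M-V/def2-TZVP//B3LYP-D3(BJ)/def2-SVP in the gas phase that comes to 15.1 kcal/mol. Seen as a shift, going from electronic energy to free energy (low modes after Grimme, 1 M) at B3LYP-D3(BJ)/def2-SVP in the gas phase moves the barrier, counted from the reactant at its lowest located minimum, by 0.4 kcal/mol, which counts as about the same.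

Next comes the method. Keeping the structures of the saddle point and of the minima on both sides as B3LYP-D3(BJ)/def2-SVP gave them, the barrier in electronic energy above the reactant at its lowest located minimum in the gas phase is 16.8 kcal/mol at B3LYP-D3(BJ)/def2-SVP, 18.1 kcal/mol at B3LYP/6-31G(d), 16.8 kcal/mol at B3LYP-D3(BJ)/def2-TZVP and 14.7 kcal/mol at ωB97M-V/def2-TZVP. Looking at one change, in electronic energy in the gas phase, the change from B3LYP-D3(BJ)/def2-SVP to B3LYP/6-31G(d)//B3LYP-D3(BJ)/def2-SVP raises the barrier, counted from the reactant at its lowest located minimum, by 1.4 kcal/mol. Looking at another, in electronic energy in the gas phase, the change from B3LYP-D3(BJ)/def2-SVP to B3LYP-D3(BJ)/def2-TZVP//B3LYP-D3(BJ)/def2-SVP moves the barrier, counted from the reactant at its lowest located minimum, by 0.1 kcal/mol, which counts as about the same.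

Finally, where does the step lead? The path ends with a reaction energy in electronic energy between the minima at the two ends of the path at ωB97M-V/def2-TZVP//B3LYP-D3(BJ)/def2-SVP in the gas phase that comes to 2.9 kcal/mol. The geometry's own method has a reaction energy in electronic energy between the minima at the two ends of the path at B3LYP-D3(BJ)/def2-SVP in the gas phase that comes to 4.6 kcal/mol. The two sides also have a reaction energy in electronic energy between the separate, relaxed molecules of the two sides at ωB97M-V/def2-TZVP//B3LYP-D3(BJ)/def2-SVP in the gas phase that comes to 4.0 kcal/mol. The blind forecast of 6.0 kcal/mol for the reaction energy in electronic energy between the separate, relaxed molecules of the two sides at ωB97M-V/def2-TZVP//B3LYP-D3(BJ)/def2-SVP in the gas phase was 2.0 kcal/mol too high, which counts as a hit.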